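Look at the drawing: `C([C:8]#[CH:9])N[C@@H]1CCc2c1cc(cc2)O.C1CCC(CC1)[N:1]=[N+:3]=[N-:7]>>C1CCCCC1[n:1]1[n:3][n:7][cH:9][c:8]1CN[C@@H]1CCc2ccc(O)cc21`. On the left, the substrate carries a terminal alkyne: C9 bears the hydrogen, and C8 bears the methylene group that links it to the amine nitrogen. The cyclohexyl azide has its ring on N1, with N3 in the middle and N7 at the free end. What must change? C9-N7 forms and C8-N1 forms, and the product carries a five-membered triazole ring.

The drawing shows a cycloaddition of an azide to a terminal alkyne that gives the 1,5-triazole.

What can you say from the drawings? The forecaster was given the drawings, the bonds that change, the method and the questions, but no number. The forecaster reasoned that the methylene group would cut the amine off from the triple bond, leaving the alkyne unactivated. It thought the indane ring and the phenol too distant to matter much. It judged the cyclohexyl azide an ordinary alkyl dipole with no special help. The forecaster argued that the barrier should come mainly from bending the azide and the alkyne out of their linear shapes. The forecaster assumed that weak contacts would hold the partners together. It expected those contacts to be partly lost at the transition state, and that should add to the barrier. On the geometry, the forecaster reasoned that N1 with its secondary alkyl group and C8 with its substituent should meet at the longer distance. It expected N7 and the bare C9 to sit closer at the saddle point.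

Now to the calculation. Geometries and energies were produced by a neural network potential, OrbMol v2. The potential was built to copy ωB97M-V with def2-TZVPD. Energies and geometries both carry a correction from a small network taught on like steps at the potential's target DFT level. The scale is gas-phase electronic energy, from the partners' complex.

How high is the climb? The computation gives a barrier of 22.7 kcal/mol. The blind forecast of 22.0 kcal/mol for the barrier lies 0.7 kcal/mol under the calculated value. The other energy to note is a -69.4 kcal/mol reaction energy from start to end of the path. One arrangement and conformer of the partners was followed, and a lower one is not ruled out.

Next, the bonds themselves. The charges and the Wiberg bond orders are those of GFN2-xTB. How far have they changed at the transition state? The two forming bonds show a C9-N7 bond order of 0.29 at the transition state and a C8-N1 bond order of 0.24. The alkyne part of the structure has a C9-C8 bond order of 2.57. In the azide part you find an N1-N3 bond order of 1.48 and an N3-N7 bond order of 2.05.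

For scale, the product has C9-N7 measuring 1.36 Å in the path's last minimum and C8-N1 at 1.35 Å at the product end. And the distances at the saddle point? The optimised structure has C9-N7 of length 2.12 Å in the transition structure. The forecast of 2.05 Å for C9-N7 is 0.07 Å shorter than the calculated value. The other forming bond comes in with C8-N1 measuring 2.14 Å at the transition state. The forecast of 2.23 Å for C8-N1 is 0.09 Å longer than the calculated value.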